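`C[C:7]#[N+:3][CH-:2]/[CH:1]=[C:6](/c1ccccc1)[CH3:8]`

The bonds to be made and broken are H8-C7, which forms, and H8-C8, which breaks, in `C[C:7]#[N+:3][CH-:2]/[CH:1]=[C:6](/c1ccccc1)[CH3:8]>>C/[CH:7]=[N:3]/[CH:2]=[CH:1]\[C:6](c1ccccc1)=[CH2:8]`. The step drawn here, read from left to right, is a [1,6] shift of hydrogen from a methyl group, cis to the dipole on the far carbon of the vinyl group, to the nitrile carbon of a C-vinyl nitrile ylide, giving a 2-azatriene. On the left, C7 is the nitrile carbon and carries a methyl group, N3 bears the formal positive charge and C2 the formal negative charge. C2 is joined to C1, C1 is double-bonded to C6, and C6 carries the phenyl ring and the methyl carbon C8. The chain from C8 to C7 runs through C6, C1, C2 and N3, and H8 has to pass from one end of that chain to the other. On the right, the formal charges are gone and C7 bears the former H8 as well as its methyl group. N3-C7 drops from a triple to a double bond, C1-C2 rises to a double bond, C6-C1 drops to a single bond, and C8-C6 rises to a double bond.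

The saddle point linking these two structures and the minima on both sides were optimised at B3LYP-D3(BJ)/def2-SVP, and each other level is a single point on those same structures. How high is the barrier to moving H8? What does each other level do to that number, and what does it do to the energy between the two ends? What follows is electronic energy at B3LYP-D3(BJ)/def2-SVP in the gas phase, with each barrier counted from the reactant at its lowest located minimum, wherever nothing else is named.

With only the basis set changed, in electronic energy in the gas phase, the change from B3LYP-D3(BJ)/def2-SVP to B3LYP-D3(BJ)/6-31G(d)//B3LYP-D3(BJ)/def2-SVP moves the barrier, counted from the reactant at its lowest located minimum, by 0.4 kcal/mol: the two values count as about the same. A second basis set offers another case, and in electronic energy in the gas phase, the change from B3LYP-D3(BJ)/def2-SVP to B3LYP-D3(BJ)/def2-TZVP//B3LYP-D3(BJ)/def2-SVP raises the barrier, counted from the reactant at its lowest located minimum, by 1.1 kcal/mol. With only the functional changed, in electronic energy in the gas phase, the change from B3LYP-D3(BJ)/def2-SVP to PBE0-D3(BJ)/def2-SVP//B3LYP-D3(BJ)/def2-SVP lowers the barrier, counted from the reactant at its lowest located minimum, by 1.6 kcal/mol. Two further levels differ from the geometry's own in both functional and basis set. For the first of them, in electronic energy in the gas phase, the change from B3LYP-D3(BJ)/def2-SVP to ωB97M-V/def2-TZVP//B3LYP-D3(BJ)/def2-SVP raises the barrier, counted from the reactant at its lowest located minimum, by 1.5 kcal/mol. For the second, in electronic energy in the gas phase, the change from B3LYP-D3(BJ)/def2-SVP to ωB97X-D/def2-TZVP//B3LYP-D3(BJ)/def2-SVP raises the barrier, counted from the reactant at its lowest located minimum, by 1.4 kcal/mol.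

Written out as barriers, one set of structures, the saddle point and the minima on both sides as optimised at B3LYP-D3(BJ)/def2-SVP, gives a barrier in electronic energy above the reactant at its lowest located minimum in the gas phase of 12.4 kcal/mol at B3LYP-D3(BJ)/def2-SVP, 12.0 kcal/mol at B3LYP-D3(BJ)/6-31G(d), 13.5 kcal/mol at B3LYP-D3(BJ)/def2-TZVP, 10.8 kcal/mol at PBE0-D3(BJ)/def2-SVP, 13.9 kcal/mol at ωB97M-V/def2-TZVP and 13.8 kcal/mol at ωB97X-D/def2-TZVP.

Now the two ends of the path, in the same order of levels. The starting value is a reaction energy of -19.0 kcal/mol between the reactant and the product, each at its lowest located minimum, in electronic energy at B3LYP-D3(BJ)/def2-SVP in the gas phase. The two changes of basis set give a reaction energy of -21.1 kcal/mol between the reactant and the product, each at its lowest located minimum, in electronic energy at B3LYP-D3(BJ)/6-31G(d)//B3LYP-D3(BJ)/def2-SVP in the gas phase and a reaction energy of -20.3 kcal/mol between the reactant and the product, each at its lowest located minimum, in electronic energy at B3LYP-D3(BJ)/def2-TZVP//B3LYP-D3(BJ)/def2-SVP in the gas phase. The change of functional gives a reaction energy of -18.7 kcal/mol between the reactant and the product, each at its lowest located minimum, in electronic energy at PBE0-D3(BJ)/def2-SVP//B3LYP-D3(BJ)/def2-SVP in the gas phase. The remaining two levels give a reaction energy of -25.9 kcal/mol between the reactant and the product, each at its lowest located minimum, in electronic energy at ωB97M-V/def2-TZVP//B3LYP-D3(BJ)/def2-SVP in the gas phase and a reaction energy of -23.6 kcal/mol between the reactant and the product, each at its lowest located minimum, in electronic energy at ωB97X-D/def2-TZVP//B3LYP-D3(BJ)/def2-SVP in the gas phase.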